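For the step `CC[S@@:2]([CH2:8][CH3:7])=[N:6]C(=O)c1ccncc1>>[CH2:7]=[CH2:8].CC[S:2][NH:6]C(=O)c1ccncc1`, how high is the barrier and what does the transition state look like?

The forecaster pictured the sulfilimine nitrogen N6 swinging toward H7 on the beta carbon C7 of one ethyl group. As drawn, from left to right, this step is a syn elimination of a sulfilimine over five centres, the nitrogen taking the beta hydrogen, giving an alkene and a sulfenamide. In the drawn reactant, N6 is doubly bonded to S2 and carries an acyl group whose carbonyl carbon bears a pyridine ring, and S2 holds two ethyl groups. Of the drawn bonds, H7-N6 forms, H7-C7 and C8-S2 break, S2-N6 drops to a single bond, and C7-C8 rises to a double bond. The second ethyl group and the acyl group stay in place, and N6 remains bonded to S2 in the sulfenamide, while ethylene leaves.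

The forecaster reasoned that the acyl group would pull electron density from N6 and make the nitrogen a weaker base. It expected this to slow the hydrogen transfer somewhat. Against that, it reasoned that a sulfilimine would have a relatively weak sulfur-nitrogen bond and that its nitrogen would be a good internal base. Ethylene should offer no extra stabilization as the leaving alkene, and the plain primary beta hydrogens should bring no acceleration from conjugation. The forecaster concluded that these factors would fix the barrier at one value.

For the geometry the forecaster expected fairly synchronous changes. It expected C8-S2 to be stretched from its normal length at the saddle point. It expected H7-N6 to be still long there, with H7 sitting between C7 and N6. The forecaster judged that the partly formed alkene and the partly transferred hydrogen would make the transition state central.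

The answer starts from the geometry of the saddle point. In the calculation, the carbon-sulfur bond begins with C8-S2 at 1.83 Å at the reactant end of the path, and the saddle point has C8-S2 at 2.40 Å at the transition state. For this bond, the forecast of 2.35 Å for C8-S2 was 0.05 Å too short, which counts as a hit. The hydrogen leaves carbon from H7-C7 at 1.10 Å at the reactant end of the path and stands with H7-C7 at 1.30 Å at the transition state. On the nitrogen side, the path ends with H7-N6 at 1.02 Å at the product end of the path, and the saddle point has H7-N6 at 1.40 Å at the transition state. The forecast of 1.35 Å for H7-N6 was 0.05 Å too short, which counts as a hit.

Bonding at the saddle point is the next matter, and the charges are IAO charges and the bond orders are of Wiberg's kind, in the IAO basis, at B3LYP-D3(BJ)/def2-SVP. The optimised structure has a bond order of 0.37 for H7-N6 at the transition state, a bond order of 0.52 for H7-C7 and a bond order of 0.46 for C8-S2. Beside these stands a bond order of 1.37 for C7-C8. The bond order of C8-S2 at the transition state, 0.46, is smaller than that of H7-C7, 0.52.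

The charges on the reacting atoms can be read at two points of the path. For sulfur, S2 holds 0.85 e on S2 at the reactant end of the path and then 0.51 e on S2 at the transition state. The nitrogen N6 holds -0.68 e on N6 at the reactant end of the path and then -0.54 e on N6 at the transition state. The carbon that parts from sulfur holds -0.33 e on C8 at the reactant end of the path and then -0.22 e on C8 at the transition state.

The course of the path comes next: along the path the bonds change in one stage, and along the path H7-C7 and H7-N6 change together. At the transition state, H7-C7 and H7-N6 are about equally far along.

How far have the bonds come at the saddle point? H7-N6 has made 42% of its change in bond order at the transition state, H7-C7 has made 45% of its change in bond order, and C8-S2 has made 52% of its change in bond order. On average the three forming and breaking bonds stand at 46% of their change in bond order, with a synchronicity of 0.94 at the transition state. The blind forecast that the transition state would be central holds: the saddle point is central.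

The height of the step comes last. Unless something else is named, barriers are counted from the reactant at its lowest located minimum and given in electronic energy, in the gas phase, at ωB97M-V/def2-TZVP//B3LYP-D3(BJ)/def2-SVP. For the overall step the calculation gives a reaction energy of 6.9 kcal/mol in electronic energy between the separate, relaxed molecules of the two sides at ωB97M-V/def2-TZVP//B3LYP-D3(BJ)/def2-SVP in the gas phase. In the calculation, keeping the structures of the saddle point and of the minima on both sides as B3LYP-D3(BJ)/def2-SVP gave them, the barrier in electronic energy above the reactant at its lowest located minimum in the gas phase is 26.1 kcal/mol at B3LYP-D3(BJ)/def2-SVP, 32.7 kcal/mol at M06-2X/6-311+G(d,p), 32.9 kcal/mol at ωB97X-D/6-311+G(d,p), 36.0 kcal/mol at ωB97X-D/def2-TZVP and 37.3 kcal/mol at ωB97M-V/def2-TZVP. The blind forecast of 28.0 kcal/mol for the barrier in electronic energy above the reactant at its lowest located minimum at ωB97M-V/def2-TZVP//B3LYP-D3(BJ)/def2-SVP in the gas phase was 9.3 kcal/mol too low.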